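One bond has to be made and one broken in `CO/C=C/[CH:7]=[CH:8]\[CH:9]=[C:5](\OC)[CH3:1]>>CO/C=C/[CH2:7]/[CH:8]=[CH:9]\[C:5](OC)=[CH2:1]`. The bond H1-C7 forms. The bond H1-C1 breaks, and H1 passes from C1 to C7 within one molecule. There is one reactant and one product, neither has a ring, and neither carries a formal charge. The reactant is an open chain of seven carbon atoms with three double bonds that alternate with single bonds. One end of this chain is C1, a methyl carbon that carries H1. C1 sits on C5, which also bears a methoxy group and is double-bonded to C9. C9 is singly bonded to C8, and C8 is double-bonded to C7; each of these three carbons carries one hydrogen. C7, the atom that receives H1, also bears a methoxyvinyl group, with the methoxy group on the far carbon of that arm. In the same step, C1-C5 rises to a double bond, C5-C9 drops to a single bond, C9-C8 rises to a double bond, and C8-C7 drops to a single bond. In the product, C1 is a methylene end with two hydrogens, and C7 is a saturated carbon with two hydrogens, the former H1 among them.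

A card (the numbers of one class's reactions, counted together) of this reaction's class rests on 40 reactions that we have computed ourselves; each is, as drawn, a [1,5]-sigmatropic hydrogen shift; they all start from a hepta-1,3,5-triene with two groups at positions 1 and 6; the card takes, of each reaction, the path that forms the new stereogenic double bond in the (Z) form. The card's reactions differ from one another in the group at position 1 (trans to the chain) and the group at position 6 (beside the methyl group that gives the hydrogen). The level is ωB97M-V/def2-TZVP//B3LYP-D3(BJ)/def2-SVP in the gas phase, the energies are electronic, and a barrier counts from the minimum at the reactant end of the path. Eight of ten barriers of the card lie between 37.7 kcal/mol and 40.5 kcal/mol; the median is 39.1 kcal/mol. Estimating each member by the median of all the others gives a mean absolute error of 1.2 kcal/mol, and 92% of the members come out within two kcal/mol. This reaction's own estimate, made without it, is 38.9 kcal/mol. 46.3 kcal/mol is the barrier from this reaction's own calculation. This barrier lies over the upper end of the span in which eight of ten of the card's barriers lie. The estimate stands 7.4 kcal/mol too low, which is larger than the 1.2 kcal/mol that the card errs by on the mean. At the saddle point, for H1-C7 eight of ten of the card's reactions have 1.44 Å to 1.46 Å, the card estimates 1.45 Å, and the calculation gives 1.40 Å; for H1-C1 eight of ten of the card's reactions have 1.42 Å to 1.45 Å, the card estimates 1.44 Å, and the calculation gives 1.48 Å.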